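`C[C@H:3]1[O:9][CH:8]=[C:6]1Br`

The question: how high does the barrier of the step below come out at each of four levels of theory, and what is its reaction energy at each?

A methyl group and a hydrogen sit on C3, which is bonded to O9 and to C6. A bromine sits on C6, and C6 carries the double bond to C8. C8 bears one hydrogen and is bonded to O9. The reactant thus has a four-membered ring of one oxygen and three carbons. The reaction as drawn is `C[C@H:3]1[O:9][CH:8]=[C:6]1Br>>C/[CH:3]=[C:6](\Br)[CH:8]=[O:9]`. As drawn, from left to right, this step is a four-electron ring opening of a 2H-oxete.

Setting the two sides against each other, O9-C3 breaks. O9-C8 rises to a double bond, C6-C3 rises to a double bond, and C8-C6 drops to a single bond. The product has no ring: it is an open chain with the methyl group at one end and the oxygen at the other.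

What does it cost to reach the saddle point between these two structures? How much does that number depend on the level? And what separates the two sides in energy?

The saddle point and the minima on both sides were optimised at B3LYP-D3(BJ)/def2-SVP, and each other level named here is a single point on those geometries. Energies are given in electronic energy at B3LYP-D3(BJ)/def2-SVP in the gas phase, unless something else is named, and a barrier is counted from the reactant at its lowest located minimum.

Three other levels remain, taken one functional after another. Going from B3LYP-D3(BJ)/def2-SVP to B3LYP/6-31G(d)//B3LYP-D3(BJ)/def2-SVP, in electronic energy in the gas phase, moves the barrier, counted from the reactant at its lowest located minimum, by 0.2 kcal/mol, which counts as about the same. Next, going from B3LYP-D3(BJ)/def2-SVP to PBE0-D3(BJ)/def2-TZVP//B3LYP-D3(BJ)/def2-SVP, in electronic energy in the gas phase, raises the barrier, counted from the reactant at its lowest located minimum, by 2.4 kcal/mol. For the last of the three, going from B3LYP-D3(BJ)/def2-SVP to ωB97M-V/def2-TZVP//B3LYP-D3(BJ)/def2-SVP, in electronic energy in the gas phase, raises the barrier, counted from the reactant at its lowest located minimum, by 3.1 kcal/mol.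

What, then, are the barriers themselves? The step has a 22.9 kcal/mol barrier in electronic energy above the reactant at its lowest located minimum at B3LYP-D3(BJ)/def2-SVP in the gas phase. In the same order of levels, the single points start with a 22.7 kcal/mol barrier in electronic energy above the reactant at its lowest located minimum at B3LYP/6-31G(d)//B3LYP-D3(BJ)/def2-SVP in the gas phase. Next comes a 25.3 kcal/mol barrier in electronic energy above the reactant at its lowest located minimum at PBE0-D3(BJ)/def2-TZVP//B3LYP-D3(BJ)/def2-SVP in the gas phase. The last of the three is a 26.0 kcal/mol barrier in electronic energy above the reactant at its lowest located minimum at ωB97M-V/def2-TZVP//B3LYP-D3(BJ)/def2-SVP in the gas phase.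

Now the energy between the ring and the open chain, with the levels in the same order. The step comes with a -29.5 kcal/mol reaction energy in electronic energy between the separate, relaxed molecules of the two sides at B3LYP-D3(BJ)/def2-SVP in the gas phase. The single points begin with a -28.6 kcal/mol reaction energy in electronic energy between the separate, relaxed molecules of the two sides at B3LYP/6-31G(d)//B3LYP-D3(BJ)/def2-SVP in the gas phase. Next stands a -25.4 kcal/mol reaction energy in electronic energy between the separate, relaxed molecules of the two sides at PBE0-D3(BJ)/def2-TZVP//B3LYP-D3(BJ)/def2-SVP in the gas phase. The series closes with a -26.2 kcal/mol reaction energy in electronic energy between the separate, relaxed molecules of the two sides at ωB97M-V/def2-TZVP//B3LYP-D3(BJ)/def2-SVP in the gas phase.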